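Here is the reaction as drawn, labels and all: `FC(F)(F)OC[C:2](COC(F)(F)F)=[O+:7][O-:4].[OH2:8]>>FC(F)(F)OC[C:2](COC(F)(F)F)([O:7][OH:4])[OH:8]`. What sits on the reacting atoms? Start with C2. You find no hydrogen on it. It carries two identical arms, and each arm is a methylene group whose carbon is joined to an ether oxygen, which in turn carries a trifluoromethyl group. So the atoms right next to C2 are two methylene carbons and O7, and the fluorines stand at the far ends of the arms. O7 is drawn with a double bond to C2 and bears the formal plus charge. O4 is attached to O7, carries the formal minus charge and has no other partner. The second molecule is `[OH2:8]`, plain water. Its oxygen is O8, one of its hydrogens is H8, and the other hydrogen has no label.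

The step drawn here, read from left to right, is a gas-phase addition of the O-H bond of a single water or alcohol molecule across a carbonyl oxide.

Now, which bonds have to change? Compare the two sides, atom by atom, and you can count them. C2-O8 forms, so the water oxygen becomes the new partner of C2. O4-H8 forms, so the end oxygen of the carbonyl oxide picks up a hydrogen. O8-H8 breaks, and that is where the hydrogen comes from. That makes two bonds formed and one broken. And C2-O7? It drops to a single bond, and the formal charges on O7 and O4 are gone on the right-hand side.

What do you get, then? The product is `[OH:4][O:7][C:2]([OH:8])(COC(F)(F)F)COC(F)(F)F`. Look at C2 again: it had three neighbours on the left and has four on the right, all joined by single bonds. These are the two methylene carbons, O7 and O8. O8 keeps its unnamed hydrogen, so C2 now bears a hydroxyl group. O7 is still joined to O4, and O4 now ends in H8, so C2 also bears a hydroperoxy group. The drawing puts all of these changes in the same step. The two arms on C2 come through it as drawn, each with its methylene carbon, ether oxygen and trifluoromethyl group in place.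

Energies are electronic, at B3LYP-D3(BJ)/def2-SVP in the gas phase, counted from the complex of the two partners; how far a bond has come means the share made of its change in Wiberg bond order between the path's two ends. 7.3 kcal/mol up to the saddle point, -35.9 kcal/mol from end to end of the path. The saddle point in numbers: C2-O8 1.98 Å (bond order 0.36), O4-H8 1.48 Å (bond order 0.27) and O8-H8 1.07 Å (bond order 0.62). On the mean the three forming and breaking bonds have come 27% of their way at the saddle point; the 79 steps of its class computed alike show a median of 27%, eight of ten between 20% and 32%: this step lies inside that span. Of these steps the half with a reaction energy of -31.0 kcal/mol or under has its saddle points at a median of 23%, the other half at 29%: in this class the bonds have come less far at the saddle points of the more downhill steps; this step is of the more downhill half. Beside two other classes computed alike, from the most downhill on, each with its median reaction energy and the median of how far the bonds have come at its saddle points: a 1,3-dipolar cycloaddition of an azomethine ylide to an alkene, 263 steps: -43.1 kcal/mol, 26%; this step's class, 79 steps: -31.0 kcal/mol, 27%; a 1,5-shift of a silyl group between the two oxygens of a silyl enol ether of a 1,3-dicarbonyl compound, 49 steps: +0.7 kcal/mol, 50%. On a next step of this step's class allow for 7 points to either side of the class's median: eight of ten or more of its steps lie within that; less far the more downhill that next step is.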